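A: Both `O=C[C:7]1=[CH:9][CH:2]=[CH:6][C@H:3]1[SiH3:1]` and `F[C:7]1=[CH:9][CH:2]=[CH:6][C@H:3]1[SiH3:1]` are five-membered rings that carry a silyl group and one further group. The silyl group sits on C3. The formyl member has a formyl group on C7, and the fluoro member has a fluorine there. C3 and C7 are ring neighbours.

B: What has to change?

A: Si1-C3 breaks and Si1-C7 forms. C3-C6 and C9-C2 each rise to a double bond, while C7-C9 and C2-C6 each drop to a single bond. The varied group therefore stands on the atom that gains the new bond to silicon.

B: What would one expect from the structures alone?

A: The forecaster reasoned that the ring would turn partly anionic while the silyl group would turn partly positive. A formyl group on C7 should take up that negative charge. Fluorine should push its lone pairs into the ring, and that donation would be repulsive. The forecaster expected some of the formyl benefit to be spent already in the conjugated reactant. It expected the formyl member to have the lower barrier, and it also guessed the size of the gap.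

B: Now the barriers.

A: Energies are given in electronic energy at ωB97M-V/def2-TZVP//B3LYP-D3(BJ)/def2-SVP in the gas phase, unless something else is named, and a barrier is counted from the reactant at its lowest located minimum. On the order of the two members in the calculation, the blind forecast that the formyl member would have the lower barrier holds: the barrier in electronic energy above the reactant at its lowest located minimum at ωB97M-V/def2-TZVP//B3LYP-D3(BJ)/def2-SVP in the gas phase for the fluoro member, 18.2 kcal/mol, is higher than that for the formyl member, 14.7 kcal/mol. The blind forecast of 2.5 kcal/mol for the gap by which the formyl member would lie below the other, both barriers taken in electronic energy above the reactant at its lowest located minimum at ωB97M-V/def2-TZVP//B3LYP-D3(BJ)/def2-SVP in the gas phase, came out 1.0 kcal/mol too small, which counts as a hit.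

B: And as one difference between the members?

A: The barrier in electronic energy above the reactant at its lowest located minimum at ωB97M-V/def2-TZVP//B3LYP-D3(BJ)/def2-SVP in the gas phase of the formyl member lies 3.5 kcal/mol below that of the fluoro member.

B: The varied group stands on C7. What do the transition states have for Si1-C7, and then for Si1-C3?

A: Charges are IAO charges and bond orders are Wiberg bond orders in the IAO basis, at B3LYP-D3(BJ)/def2-SVP. In the optimised structures, Si1-C3 at the transition state of the formyl member, 2.20 Å, is longer than Si1-C7, 2.15 Å, and Si1-C3 and Si1-C7 are about equally far along at the transition state of the formyl member. For the other member, Si1-C7 at the transition state of the fluoro member, 2.14 Å, is shorter than Si1-C3, 2.22 Å. Side by side, the two members are about the same in the Si1-C7 distance and the Si1-C3 distance, all at the transition state. The transition state is central in both members.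

B: What sits on C7 itself at that point?

A: The charge on C7 at the transition state of the formyl member, -0.17 e, is more negative than that at the transition state of the fluoro member, 0.18 e.

B: And on Si1?

A: The charge on Si1 at the transition state of the fluoro member, 0.68 e, is more negative than that at the transition state of the formyl member, 0.71 e.

B: Where does the step end?

A: For the computed products, the reaction energy in electronic energy between the separate, relaxed molecules of the two sides at ωB97M-V/def2-TZVP//B3LYP-D3(BJ)/def2-SVP in the gas phase for the formyl member, 6.0 kcal/mol, is lower than that for the fluoro member, 8.4 kcal/mol.

B: And the two barriers from the geometry calculation itself?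

A: There, the barrier in electronic energy above the reactant at its lowest located minimum at B3LYP-D3(BJ)/def2-SVP in the gas phase for the formyl member, 17.4 kcal/mol, is lower than that for the fluoro member, 19.8 kcal/mol.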